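Two reactions, `CC(C)C[C:1]1=[CH:3][CH2:9]N(C)[CH2:4]1>>CC(C)C[c:1]1[cH:3][cH:9]n(C)[cH:4]1.[H][H]` for the isobutyl member and `CN1[CH2:9][CH:3]=[CH:1][CH2:4]1>>Cn1[cH:9][cH:3][cH:1][cH:4]1.[H][H]` for the hydrogen member.

Taken from left to right as drawn, the one reaction is a loss of dihydrogen from a five-membered ring (a 1,4-elimination across the ring) and so is the other.

The single change between the two structures: the isobutyl member has an isobutyl group on C1, and the hydrogen member has a hydrogen there. On the left-hand side each member is one molecule, a five-membered ring of one nitrogen and four carbons, with its double bond between C3 and C1. C9 and C4 are the two ring carbons bonded to nitrogen; C9 bears H9 and C4 bears H4. On the right-hand side each member is two molecules: the ring, now with two double bonds, and dihydrogen. In both members the H9-H4 bond forms, and C9-H9 and C4-H4 break. C9-C3 and C1-C4 each rise to a double bond, and C3-C1 drops to a single bond. On the left-hand side the changed group stands on C1, a carbon of the ring double bond, directly bonded to C4 and separated from C9 by C3. On the right-hand side it stands on C1 again, now an end of the C1-C4 double bond.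

The same structures, optimised at B3LYP-D3(BJ)/def2-SVP, are used for both kinds of energy, and the harmonic frequencies come from that level; only the kind of energy changes; level and medium stay B3LYP-D3(BJ)/def2-SVP and the gas phase; for both members the reaction energy is taken between the separate, relaxed molecules of the two sides, right-hand side less left-hand side; two reaction energies within 1.0 kcal/mol of each other are too close to call; otherwise the more negative one is named as the lower; each free energy is that of ideal gases at 1 atm and 298.15 K; one molecule ends as two in both reactions: translation and rotation are gained at the cost of vibration, a gain of entropy that the free energy counts and the electronic energy does not.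

The isobutyl member has a reaction energy of 5.6 kcal/mol in electronic energy, the hydrogen member one of 3.6 kcal/mol, so that the hydrogen member lies 2.0 kcal/mol lower.

Taken in free energy, the reaction energy is -9.5 kcal/mol in the isobutyl member's case and -11.2 kcal/mol in the hydrogen member's; the two differ by 1.7 kcal/mol, with the hydrogen member the lower.

The difference, the hydrogen member's reaction energy less the isobutyl member's, is what a formal exchange would cost or give: the hydrogen member's reaction forwards together with the isobutyl member's backwards.

Between electronic energy and free energy the shifts in reaction energy are -15.1 kcal/mol for the isobutyl member, -14.8 kcal/mol for the hydrogen member; that takes the difference from -2.0 kcal/mol to -1.7 kcal/mol: a change of 0.3 kcal/mol.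

In this class, where 213 pairs of 178 reactions are counted, this change of the kind of energy shifts a reaction energy by 14.7 kcal/mol and the difference within a pair by 0.2 kcal/mol, median sizes; in eight pairs out of ten the difference changes by at most 0.4 kcal/mol; a lower member can be named in electronic energy in 88 pairs: in free energy the same member is lower in 74, the other in none, and the call is too close in 14; this pair was itself counted.

Looking ahead to the next pair of this class, estimate the difference in free energy by the one in electronic energy; eight times out of ten the two lie within 0.4 kcal/mol; the ranking is kept in 74 of 88 ranked pairs; for a single reaction energy the median shift is 14.7 kcal/mol, two times the difference's 0.2 kcal/mol or more; the accuracy of the harmonic treatment is not what these counts test.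

This pair's own difference changes by 0.3 kcal/mol between the two settings, within the rule's 0.4 kcal/mol; the ranking is the same both times: the hydrogen member lies lower in electronic energy and in free energy.

How often such an estimate holds was counted on some computed cases of the class; for further cases it may hold less often.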